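Student: What happens to the bonds in `C[CH2:1][CH:7](N)[NH:3][CH:2](N)N>>N[C-:2](N)/[NH+:3]=[CH:7]/N.C[CH3:1]`, and what becomes of its barrier when the kind of calculation changes?

Tutor: One bond has to be made and two have to be broken: C1-H2 forms, while C2-H2 and C7-C1 break. Steps of two public data sets, computed anew, with the same pattern of forming, breaking and order-changing bonds between the same elements make up its class.

Start with the single molecule on the left. The reactant `C[CH2:1][CH:7](N)[NH:3][CH:2](N)N` is an open chain, uncharged as drawn. Reading along it, a methyl group sits on the methylene carbon C1, and C1 is bonded to C7. C7 bears one hydrogen and one amino group, and its remaining bond goes to the nitrogen N3. N3 carries one hydrogen and links C7 to C2. C2 bears two amino groups and the hydrogen H2. The atoms that react therefore lie along one chain: C1, C7, N3, C2, with H2 at the end of it.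

Two molecules stand on the right. C7-C1 breaks, and the ethyl fragment leaves the chain. H2 leaves C2 as C2-H2 breaks, and it ends up on C1 through the new bond C1-H2. That fragment is now ethane, `CC`.

The other product is `N[C-:2](N)/[NH+:3]=[CH:7]/N`. New in it is the double bond drawn between N3 and C7, with a formal positive charge on N3. C2 now bears a formal negative charge and has its two amino groups and N3 as its only neighbours. C7 keeps its amino group and its hydrogen, and N3 keeps its hydrogen.

Geometries from B3LYP-D3(BJ)/def2-SVP; on them electronic energies in the gas phase, barriers from the minimum at the reactant end of the path. From B3LYP/def2-SVP to B3LYP-D3(BJ)/def2-SVP this step's barrier goes from 72.3 kcal/mol to 72.4 kcal/mol: by +0.1 kcal/mol. For that change the class's median is -0.2 kcal/mol over 48 steps computed alike; eight of ten lie between -0.7 kcal/mol and +0.2 kcal/mol; this step lies inside that span. A small median move, -0.2 kcal/mol: what counts on a next step of this class computed alike is the allowance, 0.5 kcal/mol around the barrier at B3LYP/def2-SVP with the median added: it held in eight of ten or more of these steps. For this step the sum is 72.1 kcal/mol and the barrier at B3LYP-D3(BJ)/def2-SVP 72.4 kcal/mol: 0.3 kcal/mol apart, within the allowance; taken as it is, the barrier at B3LYP/def2-SVP misses that at B3LYP-D3(BJ)/def2-SVP by 0.1 kcal/mol; this step is itself among the 48 steps counted. This step's barrier is better taken from ωB97M-V/def2-TZVP, which on the same geometries gives 81.6 kcal/mol.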